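I take the step as drawn: `c1ccc([C:4]#[N+:2][S-:7])cc1.C=CC[CH:1]=[CH2:3]>>C=CC[C@@H:1]1[S:7][N:2]=[C:4](c2ccccc2)[CH2:3]1`. I start with the groups on the reacting atoms. C4 carries a phenyl ring and is bonded to N2. N2 is bonded to S7, with a formal plus charge on N2 and a formal minus charge on S7. In the other molecule, C3 is a bare methylene end. C1 carries an allyl group, and the double bond of that group is drawn alike on both sides.

Now the bonds. Two bonds form: C4-C3 and S7-C1. C3-C1 drops to a single bond. C4-N2 is drawn triple on the left and double on the right. The drawn product has a five-membered ring of C1, S7, N2, C4 and C3, with the phenyl ring still on C4 and the allyl group still on C1.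

The step drawn here, read from left to right, is a 1,3-dipolar cycloaddition of a nitrile sulfide to an alkene.

I commit to that reading and turn to the energies. The saddle point and the minima on both sides were optimised at B3LYP-D3(BJ)/def2-SVP. Every other level is a single point on those geometries. How high is the barrier? How far apart do the levels put it? And what does the step release overall?

Here the level is B3LYP-D3(BJ)/def2-SVP in the gas phase, energies are told in electronic energy and a barrier is measured from the separated molecules, save where something else is named. I begin with the level of the geometry. The calculation finds a barrier of 4.7 kcal/mol above the separated molecules, in electronic energy at B3LYP-D3(BJ)/def2-SVP in the gas phase. Two single points remain, and I take them one basis set at a time. The first brings a barrier of 10.3 kcal/mol above the separated molecules, in electronic energy at ωB97X-D/6-311+G(d,p)//B3LYP-D3(BJ)/def2-SVP in the gas phase. The second brings a barrier of 11.0 kcal/mol above the separated molecules, in electronic energy at ωB97X-D/def2-TZVP//B3LYP-D3(BJ)/def2-SVP in the gas phase.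

Now I compare the two ends of the step. The level of the geometry has a reaction energy that comes to -47.0 kcal/mol between the separate, relaxed molecules of the two sides, in electronic energy at B3LYP-D3(BJ)/def2-SVP in the gas phase. The first single point has a reaction energy that comes to -51.0 kcal/mol between the separate, relaxed molecules of the two sides, in electronic energy at ωB97X-D/6-311+G(d,p)//B3LYP-D3(BJ)/def2-SVP in the gas phase. The second has a reaction energy that comes to -50.5 kcal/mol between the separate, relaxed molecules of the two sides, in electronic energy at ωB97X-D/def2-TZVP//B3LYP-D3(BJ)/def2-SVP in the gas phase.

Back to the barrier, for the gaps between levels, in the same order. Set against B3LYP-D3(BJ)/def2-SVP, ωB97X-D/6-311+G(d,p)//B3LYP-D3(BJ)/def2-SVP raises the barrier, counted from the separated molecules, by 5.6 kcal/mol; both barriers are in electronic energy in the gas phase. One single point is left to set against the level of the geometry. Set against B3LYP-D3(BJ)/def2-SVP, ωB97X-D/def2-TZVP//B3LYP-D3(BJ)/def2-SVP raises the barrier, counted from the separated molecules, by 6.3 kcal/mol; both barriers are in electronic energy in the gas phase.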